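Notes to self on the cycloaddition of `CC[C:8]1=[CH:3][CH:1]=[CH:9]C1` with `C[CH:2]=[O:4]`, giving `CC[C@:8]12C[C@H:9]([CH:1]=[CH:3]1)[C@H:2](C)[O:4]2`.

Start with what sits where. In the five-membered carbocycle, C8 carries the ethyl group and is also joined to the ring methylene; C9 is the other end of the four-carbon chain C8, C3, C1, C9, bears one hydrogen and is joined to the same methylene. C3 and C1 each bear one hydrogen. In the aldehyde, C2 carries a methyl group and a hydrogen, and O4 is the carbonyl oxygen.

Reading reactants against product: C9-C2 forms and C8-O4 forms. C9-C1 drops to a single bond, C3-C8 drops to a single bond, C2-O4 drops to a single bond, and C1-C3 rises to a double bond. The oxygen thus ends up on the carbon with the ethyl group, and the methylene becomes a one-carbon bridge in the bicyclic product. At the saddle point the reacting atoms form a ring of six atoms, and the approach is endo.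

Questions to carry along. How high is the barrier at the level that produced the geometries? What do the other levels give as single points on those same optimised structures? By how much does each differ from the geometry's own level?

Convention before any energy: the level is B3LYP-D3(BJ)/def2-SVP in the gas phase and the energies are given in electronic energy, unless something else is named; a barrier is counted from the separated molecules.

For the barriers, keeping the structures of the saddle point and of the minima on both sides as B3LYP-D3(BJ)/def2-SVP gave them, the barrier in electronic energy above the separated molecules in the gas phase is 15.1 kcal/mol at B3LYP-D3(BJ)/def2-SVP, 18.1 kcal/mol at M06-2X/6-311+G(d,p), 15.8 kcal/mol at M06-2X/6-31G(d), 17.7 kcal/mol at ωB97X-D/def2-SVP and 21.0 kcal/mol at ωB97X-D/def2-TZVP.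

The reaction energies get their own paragraph. The geometry's own level yields a reaction energy of -10.6 kcal/mol in electronic energy between the separate, relaxed molecules of the two sides at B3LYP-D3(BJ)/def2-SVP in the gas phase. Next in line stands a reaction energy of -17.7 kcal/mol in electronic energy between the separate, relaxed molecules of the two sides at M06-2X/6-31G(d)//B3LYP-D3(BJ)/def2-SVP in the gas phase. With the other basis set comes a reaction energy of -13.0 kcal/mol in electronic energy between the separate, relaxed molecules of the two sides at M06-2X/6-311+G(d,p)//B3LYP-D3(BJ)/def2-SVP in the gas phase. Then there is a reaction energy of -15.3 kcal/mol in electronic energy between the separate, relaxed molecules of the two sides at ωB97X-D/def2-SVP//B3LYP-D3(BJ)/def2-SVP in the gas phase. The remaining entry is a reaction energy of -9.6 kcal/mol in electronic energy between the separate, relaxed molecules of the two sides at ωB97X-D/def2-TZVP//B3LYP-D3(BJ)/def2-SVP in the gas phase.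

Now the shifts against the geometry's own level, in the same sequence. In electronic energy in the gas phase, the change from B3LYP-D3(BJ)/def2-SVP to M06-2X/6-31G(d)//B3LYP-D3(BJ)/def2-SVP moves the barrier, counted from the separated molecules, by 0.7 kcal/mol, which counts as about the same. In electronic energy in the gas phase, the change from B3LYP-D3(BJ)/def2-SVP to M06-2X/6-311+G(d,p)//B3LYP-D3(BJ)/def2-SVP raises the barrier, counted from the separated molecules, by 3.1 kcal/mol. In electronic energy in the gas phase, the change from B3LYP-D3(BJ)/def2-SVP to ωB97X-D/def2-SVP//B3LYP-D3(BJ)/def2-SVP raises the barrier, counted from the separated molecules, by 2.7 kcal/mol. In electronic energy in the gas phase, the change from B3LYP-D3(BJ)/def2-SVP to ωB97X-D/def2-TZVP//B3LYP-D3(BJ)/def2-SVP raises the barrier, counted from the separated molecules, by 5.9 kcal/mol.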